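`[CH:6]#[N+:1][O-:4].COC[C:9](C(=O)OC)=[CH2:7]>>COC[C@:9]1(C(=O)OC)[CH:6]=[N:1][O:4][CH2:7]1`

`C[C:6]#[N+:1][O-:4].COC[C:9](C(=O)OC)=[CH2:7]>>COC[C@:9]1(C(=O)OC)[C:6](C)=[N:1][O:4][CH2:7]1`

As drawn, from left to right, either reaction is a 1,3-dipolar cycloaddition of a nitrile oxide to an alkene.

The single change between the two structures is the group on C6, the carbon end of the nitrile oxide: a hydrogen atom in the hydrogen member, a methyl group in the methyl member. C6 is itself an atom that gains a bond, so the group stands directly on a reacting atom. The nitrile oxide is a chain of three atoms, C6, N1 and O4, drawn with a triple bond from C6 to N1, a positive formal charge on N1 and a negative formal charge on O4. The alkene is the same molecule in both members. Its double bond joins the methylene end C7 to C9, and C9 carries a methoxymethyl group and a methyl ester group. In both members two bonds form, C6-C9 and O4-C7, and none is drawn as breaking. C6-N1 drops to a double bond, and C9-C7 drops to a single bond. Each product is an isoxazoline, a ring of five atoms running C6, N1, O4, C7, C9. Its C9 is a quaternary carbon that keeps the methoxymethyl and ester groups.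

For either member a barrier is the height above the separated molecules; which barrier is the lower is said only for gaps over 1.0 kcal/mol; electronic energy and the level B3LYP-D3(BJ)/def2-SVP apply to every barrier here; the geometries come from the gas phase for both media. The hydrogen member comes to a barrier of 10.4 kcal/mol in the gas phase, the methyl member to one of 6.6 kcal/mol; between the two lies a gap of 3.8 kcal/mol, the methyl member being the lower. The barriers in a conductor-like polarizable continuum model of acetonitrile are 11.8 kcal/mol for the hydrogen member and 9.8 kcal/mol for the methyl member; between the two lies a gap of 2.0 kcal/mol, the methyl member being the lower. Going from the gas phase to the conductor-like model of acetonitrile, the barrier of the hydrogen member moves by +1.4 kcal/mol, that of the methyl member by +3.2 kcal/mol: the gap (the methyl member's barrier less the hydrogen member's) goes from -3.8 kcal/mol to -2.0 kcal/mol and so moves by 1.8 kcal/mol. With 781 pairs of 884 reactions of this class counted, a single barrier moves by a median of 1.6 kcal/mol, the gap of a pair by a median of 0.3 kcal/mol, signs left aside; eight of ten gaps stay within 0.7 kcal/mol; where the gap is called in the gas phase, in 445 pairs, the order holds in the conductor-like model of acetonitrile in 388, turns in 1 and is too close to call in 56; the count takes in this pair too. Where a further pair of the class comes in, the gap in the gas phase carries over to the conductor-like model of acetonitrile as it is, within 0.7 kcal/mol in eight cases of ten; a barrier by itself moves by 1.6 kcal/mol in the median, at least twice as far as a gap (0.3 kcal/mol); these numbers are on the change of medium alone, not on how true the continuum model is. With 1.8 kcal/mol, the move of this pair's gap lies beyond the allowance of 0.7 kcal/mol; and the order stands: the lower barrier is the methyl member's in the gas phase and in the conductor-like model of acetonitrile.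

How often such an estimate holds was counted on some computed cases of the class; for further cases it may hold less often.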